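`C=[C:6](C/[C:8](C)=[CH:9]\C)[CH:1]=O`

A formyl group and a terminal methylene group sit on C6 of the reactant in `C=[C:6](C/[C:8](C)=[CH:9]\C)[CH:1]=O>>C=[C:6]1C[C@:8]1(C)[C@H:9](C)[CH:1]=O`, and a methyl group sits on each of C8 and C9. The steps of its class are taken from two public data sets and computed anew: those in which the same pattern of bonds between the same elements forms, breaks and changes in order. The reactant is an open-chain aldehyde with two carbon-carbon double bonds. One of them joins C6 to its terminal methylene carbon, so C6 is an alkene carbon with the formyl carbon C1 attached directly. The other is C8-C9, a trisubstituted double bond: C8 bears a methyl group and a bridging methylene carbon, and C9 bears a methyl group and one hydrogen. The bridging carbon and the methyl group on C9 are drawn cis across this bond. The bridging carbon also links C8 to C6, so one saturated carbon separates the two alkene units. C1 bears one hydrogen and the doubly bonded oxygen, and both stay on C1 in this step. Four changes connect the two structures. The C6-C1 bond breaks, which detaches the formyl group from C6. The C1-C9 bond forms, which places the formyl group on C9. The C6-C8 bond forms, and C8-C9 drops to a single bond. These four bonds run around C1, C6, C8 and C9, the atoms that make up the ring of four reacting atoms at the saddle point. The product carries a new three-membered ring of C6, C8 and the bridging carbon, with the terminal methylene group still on C6. C8 now bears a methyl group and C9 as well as its two ring bonds, and C9 bears a methyl group, one hydrogen, C8 and the formyl group, so both are stereocentres, each drawn with a defined configuration. On geometries from B3LYP-D3(BJ)/def2-SVP throughout: electronic energies in the gas phase, with barriers from the minimum at the reactant end of the path. This step's barrier is 81.2 kcal/mol at B3LYP/def2-SVP and 80.6 kcal/mol at B3LYP-D3(BJ)/def2-SVP: it moves by -0.6 kcal/mol. Over 256 steps of the class, computed alike, that change has a median of -0.5 kcal/mol; its middle eight tenths run from -1.8 kcal/mol to +0.2 kcal/mol: this step lies inside that span. Between B3LYP/def2-SVP and B3LYP-D3(BJ)/def2-SVP the class's median move is small, -0.5 kcal/mol: on a next step of this class computed alike it is the allowance that counts: 1.3 kcal/mol around the barrier at B3LYP/def2-SVP with the median added, as in eight of ten or more of these steps. On this step itself 81.2 kcal/mol with the median added gives 80.7 kcal/mol, 0.1 kcal/mol from the 80.6 kcal/mol at B3LYP-D3(BJ)/def2-SVP: within that allowance; without the median added the miss is 0.6 kcal/mol; this step is one of the 256 steps counted.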